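A trifluoromethyl group and a hydrogen sit on the end carbon of one ketene, and a methyl group and a fluorine sit on the end carbon of the other: `O=[C:3]=[CH:1]C(F)(F)F.C[C:9](F)=[C:4]=O>>C[C@@:9]1(F)[C:3](=O)[C@H:1](C(F)(F)F)[C:4]1=O`. The step drawn here, read from left to right, is a [2+2] cycloaddition of two ketenes to a cyclobutane-1,3-dione. In the ketene with the trifluoromethyl group, C1 is the end carbon and C3 the middle carbon, with a double bond from C3 to C1 and another to its oxygen. In the ketene with the fluorine, C9 is the end carbon and C4 the middle carbon, bonded in the same way. The right side of the scheme is a single molecule with a four-membered ring of carbon atoms and two ketone groups. Two new bonds form: C1-C4 links the end carbon that bears the trifluoromethyl group to the middle carbon of the other ketene, and C3-C9 links the middle carbon of the trifluoromethyl ketene to the end carbon that bears the fluorine. C1-C3 drops to a single bond, and C9-C4 drops to a single bond. In the ring, the carbonyl carbons C3 and C4 alternate with C1 and C9. Both C1 and C9 are stereocentres in the product, and the drawing gives each a defined configuration. Both reaction energies are taken between the separate, relaxed molecules of the two sides, the reactant side's energy being taken off the product side's; in this class two molecules become one; the level is B3LYP-D3(BJ)/def2-SVP in the gas phase, for geometries and harmonic frequencies too; free energies are for ideal gases at 298.15 K, each species at 1 atm. This step's reaction energy is -34.1 kcal/mol in electronic energy and -17.5 kcal/mol in free energy: a correction of +16.6 kcal/mol. The entropy term alone comes to +14.2 kcal/mol: the product is one molecule where two moved and turned freely, and that motion is now vibration; zero-point energy and thermal enthalpy make up the other +2.4 kcal/mol of the correction. Taking every class together, over 22,021 computed steps in which two molecules become one, none larger than 28 non-hydrogen atoms, the corrections have their median at +18.1 kcal/mol; +16.1 kcal/mol to +19.7 kcal/mol holds four in five; without a class to go by, the estimate is the electronic reaction energy plus 18.1 kcal/mol, give or take 2.0 kcal/mol. That count is mostly of cycloadditions, though, and a whole class of any kind can lie outside its margin, often at about 15 kcal/mol. Set apart as this class, 52 counted steps show a median correction of +16.6 kcal/mol, with +15.8 kcal/mol to +17.3 kcal/mol for four in five; this step's own correction lies inside that range. The finer rule puts the reaction energy in free energy of a further step of the class at its electronic reaction energy plus 16.6 kcal/mol, margin 0.8 kcal/mol, that range's farthest reach from its median; it is the correction's spread that the margin measures: how accurate the reaction energy is at this level is another matter. On this step the coarser rule gives -16.0 kcal/mol against -17.5 kcal/mol computed: 1.5 kcal/mol apart, inside the coarser rule's margin of 2.0 kcal/mol. The class's rule on this step: -34.1 kcal/mol plus 16.6 kcal/mol gives -17.5 kcal/mol, which is the computed value to the tenth; the nearer estimate is the class's.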